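Notes to self on the amide shift in `CC#CCC(N)=O`, labelled `C[C:2]#[C:7][CH2:4][C:3](N)=O`. Start with what sits where. C3 is the carbonyl carbon of a primary amide group, carrying the oxygen and the amino group. It is attached to the methylene carbon C4. C4 is bonded to C7, one end of the triple bond, and the other alkyne carbon, C2, carries a methyl group. The product is `[CH2:4]=[C:7]=[C:2](C)[C:3](N)=O`, an allene with C7 as its middle carbon, C4 as the terminal methylene, and C2 now bearing both the methyl group and the amide group.

Bond bookkeeping from the drawings: C4-C3 breaks, and C3-C2 forms. C4-C7 rises to a double bond. C7-C2 drops to a double bond. The reacting atoms C3, C4, C7 and C2 make a ring of four atoms at the transition state.

What would one say from the structures alone? The forecaster pictured a bridged arrangement in which the migrating carbon would be partly bonded to both its old and its new partner at once. The forecaster reasoned that a propargylic carbon-carbon bond would have to give way with no leaving group and no lone pair to push it, and that the receiving alkyne carbon would have to bend out of line. The forecaster therefore expected a barrier beyond what ordinary thermal chemistry supplies. The forecaster assumed the migrating carbon would be about equally distant from both partners in the bridge, so it expected breaking and making to go in step. The forecaster judged alkyne and allene to be close in energy, so the saddle point should sit near the middle of the path. The forecaster pictured no plateau resembling an intermediate, so the path should run as one continuous stage.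

Now the calculation. Conventions, so I do not have to look them up again: unless something else is named, an energy here is an electronic energy at B3LYP-D3(BJ)/def2-SVP in the gas phase, and a barrier is counted from the minimum at the reactant end of the path. Also, bond orders are Wiberg bond orders in the IAO basis.

The place to look at the start of the stretch is the old bond from the methylene carbon to the carbonyl carbon, and the gap across to the methyl-bearing carbon: at 3% of the stretch of the path in which the bonds change the electronic energy at B3LYP-D3(BJ)/def2-SVP in the gas phase is 37.4 kcal/mol above the minimum at the reactant end of the path, with C3-C2 at 2.54 Å (bond order 0.06), C4-C3 at 1.68 Å (0.84).

Next thing to check is the same pair of distances at the top of the profile. There, at 43% of that stretch the energy is 77.8 kcal/mol, with C3-C2 at 2.09 Å (bond order 0.26), C4-C3 at 2.25 Å (0.24).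

How high is the top? Along the path the computed result is a barrier of 77.8 kcal/mol in electronic energy above the minimum at the reactant end of the path at B3LYP-D3(BJ)/def2-SVP in the gas phase. A single-point check on the same geometries yields a barrier of 82.7 kcal/mol in electronic energy above the minimum at the reactant end of the path at ωB97M-V/def2-TZVP//B3LYP-D3(BJ)/def2-SVP in the gas phase. On the height, the blind forecast of 60.0 kcal/mol for the barrier in electronic energy above the minimum at the reactant end of the path at B3LYP-D3(BJ)/def2-SVP in the gas phase lies 17.8 kcal/mol under the calculated value.

Do the two sigma bonds go jointly or one by one? The blind forecast that the two bonds would change together along the path does not hold: along the path C3-C2 lags behind C4-C3.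

Where on the path does the saddle point sit? As for its location, the forecast that the transition state would be central holds: judged by how far the bond changes have come, the transition state is central.

Last item, the overall profile of the path: the forecast that the path would run in one stage holds: the path has a single stage.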